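One group is exchanged and everything else stays: the alkyne `[CH:9]#[C:8]C1OCCO1` carries a 1,3-dioxolan-2-yl group on C8, and the alkyne `C#COC` carries a methoxy group on the same carbon. The partner in both reactions is `O=C=C(F)F`. For the 1,3-dioxolan-2-yl member the reaction is drawn as `O=[C:3]=[C:6](F)F.C1COC([C:8]#[CH:9])O1>>O=[C:3]1[C:6](F)(F)[CH:9]=[C:8]1C1OCCO1`, and the methoxy member is drawn alike with its own group. In the 1,3-dioxolan-2-yl member C8 is bonded to a ring carbon bearing two oxygens; in the methoxy member C8 is bonded to oxygen itself.

Where does the change sit? C8 is a reacting atom: it gains a bond to C3, while its neighbour C9 gains a bond to C6. The varied group stands directly on an atom that gains a bond. Two questions stand open: how high is the barrier in each member, and what happens around C8 at the transition state?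

The barrier comes up now. What follows is electronic energy at ωB97M-V/def2-TZVP on geometries from B3LYP-D3(BJ)/def2-SVP in the gas phase, with each barrier counted from the complex of the two partners, wherever nothing else is named. In the calculation, from the methoxy member to the 1,3-dioxolan-2-yl member the barrier in electronic energy above the complex of the two partners at ωB97M-V/def2-TZVP//B3LYP-D3(BJ)/def2-SVP in the gas phase goes up by 2.7 kcal/mol, from 10.2 kcal/mol to 12.9 kcal/mol.

Now the transition states. The bond orders are of Wiberg's kind, in the IAO basis and the charges are IAO charges, at B3LYP-D3(BJ)/def2-SVP. C3-C8 is the new bond that touches the varied group, and C6-C9 is the new bond at the neighbouring carbon. Which of the two has come further in each member? The calculation finds that at the transition state of the 1,3-dioxolan-2-yl member, C3-C8 is further along than C6-C9. For the other structure, at the transition state of the methoxy member, C6-C9 is less advanced than C3-C8.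

How far along the path does each transition state stand, and how evenly do its bonds change? The transition state is early in both members. Across the pair, the two members are about the same in the mean share of their change in bond order that the two forming bonds have made, the charge on C6 and the synchronicity, all at the transition state.

Where does each path end? As computed, the reaction energy in electronic energy between the minima at the two ends of the path at ωB97M-V/def2-TZVP//B3LYP-D3(BJ)/def2-SVP in the gas phase for the methoxy member, -81.0 kcal/mol, is lower than that for the 1,3-dioxolan-2-yl member, -69.2 kcal/mol.

The charges remain, beginning at the carbon that bears the group. What sits on C8 in each member? Here the optimised structures give that the charge on C8 at the transition state of the 1,3-dioxolan-2-yl member, -0.04 e, is more negative than that at the transition state of the methoxy member, 0.22 e. Across the forming bond stands C3, and at that atom the charge on C3 at the transition state of the methoxy member, 0.24 e, is more negative than that at the transition state of the 1,3-dioxolan-2-yl member, 0.28 e. That leaves C9, the alkyne carbon bearing hydrogen, on its way to C6. What charge does it carry? In these same structures, the charge on C9 at the transition state of the 1,3-dioxolan-2-yl member, -0.12 e, is more positive than that at the transition state of the methoxy member, -0.22 e.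

Does the charge on C9 go along with the barrier here?

In this pair the lower barrier in electronic energy above the complex of the two partners at ωB97M-V/def2-TZVP//B3LYP-D3(BJ)/def2-SVP in the gas phase goes with the more negative charge on C9 at the transition state.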